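`C=[CH:9][OH:4].O=[CH:2][NH2:3]`

Start with the ring. At the saddle point the reacting atoms form a ring of six atoms, and you can trace it with a finger: C2, H2, C9, O4, H3, N3, and round again to C2. Two molecules supply these atoms. One is `C=[CH:9][OH:4]`, where the hydroxyl oxygen O4 sits on the vinyl carbon C9. The other is `O=[CH:2][NH2:3]`, where C2 carries H2 and the neighbouring N3 carries H3.

What has to happen around that ring? Read it off the drawn structures. C2-H2 breaks and H2-C9 forms, which puts a hydrogen on the vinyl carbon. N3-H3 breaks and H3-O4 forms, which hands a second hydrogen to the oxygen. C9-O4 breaks, and N3-C2 rises to a double bond. Out come three molecules: `O`, `C=C` and `N=C=O`. So three bonds break and two bonds form in the same step.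

How high is the barrier for such a reshuffle, and how does the number depend on the level that is asked? Before any energy you need the convention: energies are given in electronic energy at B3LYP-D3(BJ)/def2-SVP in the gas phase, unless something else is named, and a barrier is counted from the separated molecules. The saddle point and the minima on both sides were optimised there, and every other level is a single point on those structures.

For the geometry's own level you get a barrier of 72.1 kcal/mol in electronic energy above the separated molecules at B3LYP-D3(BJ)/def2-SVP in the gas phase. What does the dispersion term do here? In the calculation, at B3LYP-D3(BJ)/def2-SVP, in electronic energy, the D3(BJ) dispersion term lowers the barrier, counted from the separated molecules, by 3.5 kcal/mol. Leave the term out and you have a barrier of 75.6 kcal/mol in electronic energy above the separated molecules at B3LYP/def2-SVP//B3LYP-D3(BJ)/def2-SVP in the gas phase.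

Now take the next level by name. The single points yield a barrier of 82.7 kcal/mol in electronic energy above the separated molecules at M06-2X/def2-TZVP//B3LYP-D3(BJ)/def2-SVP in the gas phase. As for the shift, in electronic energy in the gas phase, the change from B3LYP-D3(BJ)/def2-SVP to M06-2X/def2-TZVP//B3LYP-D3(BJ)/def2-SVP raises the barrier, counted from the separated molecules, by 10.5 kcal/mol. And the reaction energy? Here the computed value is a reaction energy in electronic energy between the separate, relaxed molecules of the two sides at M06-2X/def2-TZVP//B3LYP-D3(BJ)/def2-SVP in the gas phase that comes to 9.0 kcal/mol, beside a reaction energy in electronic energy between the separate, relaxed molecules of the two sides at B3LYP-D3(BJ)/def2-SVP in the gas phase that comes to 14.9 kcal/mol.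

One level remains. It comes with a barrier of 83.2 kcal/mol in electronic energy above the separated molecules at ωB97M-V/def2-TZVP//B3LYP-D3(BJ)/def2-SVP in the gas phase and with a reaction energy in electronic energy between the separate, relaxed molecules of the two sides at ωB97M-V/def2-TZVP//B3LYP-D3(BJ)/def2-SVP in the gas phase that comes to 8.8 kcal/mol. Against the level of the geometry, in electronic energy in the gas phase, the change from B3LYP-D3(BJ)/def2-SVP to ωB97M-V/def2-TZVP//B3LYP-D3(BJ)/def2-SVP raises the barrier, counted from the separated molecules, by 11.1 kcal/mol.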